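In `CC(C)C[c:10]1[n:4][n:11][cH:1][n:9][n:8]1` the ring carbon C10 carries an isobutyl group and the ring carbon C1 carries a hydrogen, with two nitrogen atoms between them on each side of the ring. In `CO[C:5]#[CH:3]` the alkyne carbon C5 carries the methoxy group and the alkyne carbon C3 carries a hydrogen. The step as drawn is `CC(C)C[c:10]1[n:4][n:11][cH:1][n:9][n:8]1.CO[C:5]#[CH:3]>>CO[C:5]1=[CH:3][C@H:1]2[N:11]=[N:4][C@:10]1(CC(C)C)[N:8]=[N:9]2`. As drawn, from left to right, this step is a Diels-Alder reaction of an azine with an alkyne. C10-C5 forms and C1-C3 forms, so the alkyne closes across the ring and C1 and C10 become bridgeheads. C5-C3 drops to a double bond. N8-N9 and N4-N11 each rise to a double bond, while C10-N8, C10-N4, N9-C1 and N11-C1 each drop to a single bond.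

From the structures the ring should act as a good electron acceptor, and the methoxy group should push electron density into the triple bond. The forecaster reasoned that this matched pairing would bring the barrier below that of an unactivated alkyne. The forecaster thought that the alkyl group and the hydrogen on the ring would limit that acceleration. An alkyne should also be a less willing partner than an alkene, because the new ring double bond would sit in a rigid bicyclic frame. Two new carbon-carbon sigma bonds should pay for the step, at the cost of a pi bond of the triple bond. The forecaster reasoned that the ring would give up little stabilisation, but it judged the bicyclic product to be no especially stabilized structure. It concluded that the energy released would stay below that of the analogous alkene addition.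

As a convention, unless something else is named, barriers are counted from the separated molecules and given in electronic energy, in the gas phase, at ωB97M-V/def2-TZVP//B3LYP-D3(BJ)/def2-SVP. The calculation places the saddle point at a barrier that comes to 17.7 kcal/mol in electronic energy above the separated molecules at ωB97M-V/def2-TZVP//B3LYP-D3(BJ)/def2-SVP in the gas phase. The blind forecast of 19.0 kcal/mol for the barrier in electronic energy above the separated molecules at ωB97M-V/def2-TZVP//B3LYP-D3(BJ)/def2-SVP in the gas phase turned out 1.3 kcal/mol too high, which counts as a hit.

The two partners also form a complex at the reactant end of the path. This second starting point gives the same saddle point a barrier that comes to 23.7 kcal/mol in electronic energy above the complex of the two partners at ωB97M-V/def2-TZVP//B3LYP-D3(BJ)/def2-SVP in the gas phase. Counted from the complex of the two partners the barrier in electronic energy at B3LYP-D3(BJ)/def2-SVP in the gas phase is 8.0 kcal/mol higher than counted from the separated molecules. Keep basis-set superposition in mind: with a double-zeta basis, partners that sit close use each other's basis functions, so the complex and the saddle point both come out a few kcal/mol too low relative to the separated molecules.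

The next question is the level of theory. Keeping the structures of the saddle point and of the minima on both sides as B3LYP-D3(BJ)/def2-SVP gave them, the barrier in electronic energy above the separated molecules in the gas phase is 13.1 kcal/mol at B3LYP-D3(BJ)/def2-SVP, 14.0 kcal/mol at M06-2X/6-31G(d), 10.5 kcal/mol at PBE0-D3(BJ)/def2-SVP, 20.7 kcal/mol at ωB97X-D/def2-TZVP and 17.7 kcal/mol at ωB97M-V/def2-TZVP. Three of these levels can be set against the level of the geometries. From B3LYP-D3(BJ)/def2-SVP to M06-2X/6-31G(d)//B3LYP-D3(BJ)/def2-SVP the barrier, counted from the separated molecules, moves by 0.9 kcal/mol: the two values count as about the same; both barriers are in electronic energy in the gas phase. Next, from B3LYP-D3(BJ)/def2-SVP to PBE0-D3(BJ)/def2-SVP//B3LYP-D3(BJ)/def2-SVP the barrier, counted from the separated molecules, falls by 2.6 kcal/mol; both barriers are in electronic energy in the gas phase. Lastly, from B3LYP-D3(BJ)/def2-SVP to ωB97X-D/def2-TZVP//B3LYP-D3(BJ)/def2-SVP the barrier, counted from the separated molecules, rises by 7.6 kcal/mol; both barriers are in electronic energy in the gas phase.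

The path then leads to the bicyclic product. The step shows a -41.2 kcal/mol reaction energy in electronic energy between the minima at the two ends of the path at ωB97M-V/def2-TZVP//B3LYP-D3(BJ)/def2-SVP in the gas phase. The path also carries a -39.5 kcal/mol reaction energy in electronic energy between the minima at the two ends of the path at B3LYP-D3(BJ)/def2-SVP in the gas phase. The two sides show a -47.2 kcal/mol reaction energy in electronic energy between the separate, relaxed molecules of the two sides at ωB97M-V/def2-TZVP//B3LYP-D3(BJ)/def2-SVP in the gas phase. The blind forecast of -18.0 kcal/mol for the reaction energy in electronic energy between the separate, relaxed molecules of the two sides at ωB97M-V/def2-TZVP//B3LYP-D3(BJ)/def2-SVP in the gas phase turned out 29.2 kcal/mol too high.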